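Start with what you can read off the drawings. The first partner is `[S-:5][N+:9]#[C:6]c1ccc(Cl)cc1`. Its chain runs from S5 through N9 to C6, and C6 carries the chlorophenyl ring, with the chlorine para to C6. S5 carries a formal negative charge and no substituent, and N9 carries the formal positive charge. The second partner is `[CH:7]#[C:1]CC`, a terminal alkyne. C1 carries the ethyl group, and C7 carries a hydrogen. So each partner has one end with a group on it and one end without.

What must happen? Two bonds form, one to C6 and one to S5, and the two ends of the chain close onto the two alkyne carbons. A five-membered ring results, built from the three chain atoms and the two alkyne carbons. Where does the fork lie? It lies in which alkyne carbon meets which end of the chain.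

Take the path with the substituted carbon at carbon: C6-C1 forms and S5-C7 forms, and the ethyl group ends up on the ring carbon next to the one that bears the chlorophenyl ring. Written with its labels, this path is `Clc1ccc([C:6]#[N+:9][S-:5])cc1.CC[C:1]#[CH:7]>>CC[c:1]1[c:6](-c2ccc(Cl)cc2)[n:9][s:5][cH:7]1`, and its product is `CC[c:1]1[cH:7][s:5][n:9][c:6]1-c1ccc(Cl)cc1`. Now take the path with the substituted carbon at sulfur: C6-C7 forms and S5-C1 forms, and the ethyl group ends up on the ring carbon bonded to sulfur. Its reaction is `Clc1ccc([C:6]#[N+:9][S-:5])cc1.CC[C:1]#[CH:7]>>CC[c:1]1[s:5][n:9][c:6](-c2ccc(Cl)cc2)[cH:7]1`, and its product is `CCc1cc(-c2ccc(Cl)cc2)ns1`. The two products are isomers.

Which way would you bet from the structures alone? The forecaster reasoned that the ethyl group would shift the empty pi orbital of the alkyne toward C1. It reasoned that the highest occupied orbital of the dipole would be concentrated on S5, and that S5 should pair with C1. The forecaster argued that C6 should then pair with C7. The forecaster thought that the ethyl group would sit poorly beside the chlorophenyl ring, and that it should sit easily beside the bare sulfur. The forecaster expected that the path with the substituted carbon at sulfur would have the lower barrier. It judged that the orbital and group effects would reinforce each other, and it guessed a size for the gap between the two paths.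

The level is ωB97M-V/def2-TZVP//B3LYP-D3(BJ)/def2-SVP in the gas phase and the energies are given in electronic energy, unless something else is named; a barrier is counted from the separated molecules. On the order of the two barriers, the blind forecast that the substituted carbon at sulfur path would have the lower barrier holds: the barrier in electronic energy above the separated molecules at ωB97M-V/def2-TZVP//B3LYP-D3(BJ)/def2-SVP in the gas phase on the substituted carbon at carbon path, 12.4 kcal/mol, is higher than that on the substituted carbon at sulfur path, 11.2 kcal/mol. The blind forecast of 2.0 kcal/mol for the gap by which the substituted carbon at sulfur path would lie below the other, both barriers taken in electronic energy above the separated molecules at ωB97M-V/def2-TZVP//B3LYP-D3(BJ)/def2-SVP in the gas phase, came out 0.8 kcal/mol too large, which counts as a hit. What is the gap itself? The barrier in electronic energy above the separated molecules at ωB97M-V/def2-TZVP//B3LYP-D3(BJ)/def2-SVP in the gas phase of the substituted carbon at carbon path lies 1.2 kcal/mol above that of the substituted carbon at sulfur path. The substituted carbon at sulfur path is favoured over the substituted carbon at carbon path, of the paths computed.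

Now to the transition states themselves. By bond order is meant the Wiberg bond order in the IAO basis, by charge the IAO charge, at B3LYP-D3(BJ)/def2-SVP. How far along are they? The transition state is early in both paths. What do the forming bonds show when you set the paths side by side? The two paths are about the same in the mean share of their change in bond order that the two forming bonds have made, the charge on C6 and the synchronicity, all at the transition state. Look inside one of them: at the transition state of the substituted carbon at carbon path, S5-C7 and C6-C1 are about equally far along.

Where do the paths part, then? Turn to the charges, and take the sulfur terminus: the charge on S5 at the transition state of the substituted carbon at sulfur path, 0.01 e, is more negative than that at the transition state of the substituted carbon at carbon path, 0.04 e. Keep in mind that C1 bears the ethyl group on both paths. The alkyne carbons show C7 with a charge of -0.27 e at the transition state of the substituted carbon at sulfur path and C1 with a charge of 0.00 e. Across the fork stand C1 with a charge of -0.07 e at the transition state of the substituted carbon at carbon path and C7 with a charge of -0.22 e.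

What of the products? The reaction energy in electronic energy between the separate, relaxed molecules of the two sides at ωB97M-V/def2-TZVP//B3LYP-D3(BJ)/def2-SVP in the gas phase on the substituted carbon at carbon path, -84.7 kcal/mol, is higher than that on the substituted carbon at sulfur path, -86.7 kcal/mol. One last look at the two barriers: the barrier in electronic energy above the separated molecules at B3LYP-D3(BJ)/def2-SVP in the gas phase on the substituted carbon at carbon path, 8.9 kcal/mol, is higher than that on the substituted carbon at sulfur path, 7.2 kcal/mol.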